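Start with the drawing, and with what sits on and next to the reacting atoms: `C[C:9]#[N+:1][N-:6][C:3](c1c(F)c(F)c(F)c(F)c1F)=[C:5](C)[CH3:2]>>C/[CH:9]=[N:1]/[N:6]=[C:3](/c1c(F)c(F)c(F)c(F)c1F)[C:5](C)=[CH2:2]`. What does C9 carry on the left? It has one methyl group and a triple bond to N1, and it bears no hydrogen. N1 has the positive formal charge, and its neighbour N6 has the negative one. C3 carries a pentafluorophenyl ring and is double-bonded to C5. C5 holds two methyl groups, and the carbon of one of them is C2, which bears H2.

The step drawn here, read from left to right, is a [1,6] shift of hydrogen from a methyl group, cis to the dipole on the far carbon of the vinyl group, to the nitrile carbon of an N-vinyl nitrile imine, giving an azine. This shift is one of two rival steps of this nitrile imine, and this calculation does not show it to beat the other, ring closure to a 4H-pyrazole.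

Which bonds must change? H2-C2 breaks and H2-C9 forms, and H2 is the one atom that leaves its partner. How far apart are those two carbons along the chain? Count C2, C5, C3, N6, N1 and C9, and you have six atoms. Now walk along that chain in the product. C2-C5 rises to a double bond, and C5-C3 drops to a single bond. C3-N6 rises to a double bond. N1-C9 drops from a triple to a double bond. What becomes of the formal charges? The product as drawn has none on N1 or N6. C2 now has two hydrogens and forms a methylene end, while C9 has the former H2 as its one hydrogen, beside its methyl group.

No structure was relaxed in a solvent model: each such model acts on the gas-phase geometries as they are; the barriers told here are electronic energies, all at B3LYP-D3(BJ)/def2-SVP; every barrier is taken from the reactant at its lowest located minimum. This step has a barrier of 24.6 kcal/mol in the gas phase and one of 24.1 kcal/mol in a conductor-like polarizable continuum model of acetonitrile; the shift with the change of medium is -0.5 kcal/mol. In the class as counted, 99 steps, the median shift of the barrier is -0.7 kcal/mol; eight of ten lie between -1.1 kcal/mol and -0.3 kcal/mol; this step, itself counted, lies within that span. If a further step of this class is in question, the barrier in the conductor-like model of acetonitrile is estimated as the one in the gas phase less 0.7 kcal/mol, in most cases within 0.4 kcal/mol (so far does the span reach from its median); what the margin covers is the shift's spread among the counted steps, not a model's error; the margin of this class is larger than half of its median shift (0.4 kcal/mol against 0.7 kcal/mol): in eight of ten counted steps the barrier shifts the same way, by -1.1 kcal/mol at one end and -0.3 kcal/mol at the other, so the class gives the direction and not the size. For the step at hand, 24.6 kcal/mol less 0.7 kcal/mol gives 23.9 kcal/mol; in the conductor-like model of acetonitrile the calculation finds 24.1 kcal/mol, a distance of 0.2 kcal/mol, inside the margin; with nothing taken off the gap would be 0.5 kcal/mol.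

How often such an estimate holds was counted on some computed cases of the class; for further cases it may hold less often.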